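`CO[C:7]1=[C:5]([Si](C)(C)C)[CH2:2][O:3][C:4](=O)[CH2:8]1`

In the reactant, the ring double bond carries a methoxy group on C7 and a trimethylsilyl group on C5, and the reaction as drawn is `CO[C:7]1=[C:5]([Si](C)(C)C)[CH2:2][O:3][C:4](=O)[CH2:8]1>>CO[C:7]([C:5]([Si](C)(C)C)=[CH2:2])=[CH2:8].O=[C:4]=[O:3]`. The step drawn here, read from left to right, is a retro-hetero-Diels-Alder loss of carbon dioxide from a 3,6-dihydro-2-pyranone to a diene. The reactant `CO[C:7]1=[C:5]([Si](C)(C)C)[CH2:2][O:3][C:4](=O)[CH2:8]1` is a six-membered ring made up of C7, C5, C2, O3, C4 and C8. C7 and C5 share the ring double bond. C2 is a methylene carbon between C5 and the ring oxygen O3. C8 is another methylene carbon, between C7 and C4. C4 is the carbonyl carbon of the ring ester: it bears a doubly bonded oxygen outside the ring and is joined to O3 by a single bond. The silicon of the trimethylsilyl group is attached directly to C5, and the methoxy oxygen directly to C7. Neither of these substituents gains or loses a bond in the step, and C2 and C8 each keep their two hydrogens. Two ring bonds break, C8-C4 and C2-O3, and no bond forms between atoms that were previously unbonded. The ring opens at these two places into a four-carbon chain and a one-carbon fragment. C8-C7 rises to a double bond, C5-C2 rises to a double bond, and O3-C4 rises to a double bond. C7-C5 drops to a single bond. In the open-chain diene `[CH2:8]=[C:7](OC)[C:5](=[CH2:2])[Si](C)(C)C`, C8 and C2 are now methylene ends, and in `O=[C:4]=[O:3]`, C4 bears two doubly bonded oxygens. Gas phase, electronic energies, barriers from the reactant at its lowest located minimum; the geometries come from B3LYP-D3(BJ)/def2-SVP. The barrier of this step: 34.8 kcal/mol at M06-2X/def2-TZVP; 33.0 kcal/mol at ωB97M-V/def2-TZVP; the move, -1.8 kcal/mol. Eight of ten of the 476 steps of its class computed alike show a move between -1.8 kcal/mol and -0.9 kcal/mol, with a median of -1.4 kcal/mol: this step lies at the lower edge of that span. A next step of this class computed alike: its barrier at M06-2X/def2-TZVP plus the class's median, give or take 0.5 kcal/mol, is what to expect at ωB97M-V/def2-TZVP: it held in eight of ten or more of these steps. For this step too the sum came within the allowance: 33.4 kcal/mol, 0.4 kcal/mol from its barrier at ωB97M-V/def2-TZVP.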